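`CC(C)(C)[C-:6]([CH:1]=[CH2:7])[N+:2](C)=[CH2:9]>>CC(C)(C)[C:6]1=[CH:1][CH2:7][CH2:9][N:2]1C`

`C[Si](C)(C)[C-:6]([CH:1]=[CH2:7])[N+:2](C)=[CH2:9]>>C[Si](C)(C)[C:6]1=[CH:1][CH2:7][CH2:9][N:2]1C`

The two reactions drawn here belong to one class: read from left to right, each is a 1,5-electrocyclisation of a C-vinyl azomethine ylide.

Both reactions share one skeleton: a chain of five heavy atoms, C9, N2, C6, C1 and C7, with a methyl group on N2. Each reactant is an overall neutral molecule with formal charges: negative on C6, positive on N2. C9 is a methylene end doubly bonded to N2, and C1 and C7 form a vinyl unit on C6, with C7 as its methylene end. The two chain ends join: C9-C7 forms, and no bond breaks. In the same step, N2-C9 drops to a single bond, C1-C7 drops to a single bond, and C6-C1 rises to a double bond. The one change between the reactions is the group on C6. In the tert-butyl member, C6 carries a tert-butyl group, bonded through its quaternary carbon; in the trimethylsilyl member, C6 carries a trimethylsilyl group, bonded through silicon. C6 is an end of C6-C1 and stands two bonds from each end of C9-C7. Each product is an uncharged five-membered ring of N2, C6, C1, C7 and C9.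

The zero of both barriers is the reactant at its lowest located minimum; all barriers here come from one level, B3LYP-D3(BJ)/def2-SVP, in the gas phase; at 1.0 kcal/mol or less a gap counts as too close to call; one set of geometries, from B3LYP-D3(BJ)/def2-SVP, serves both kinds of energy, and the harmonic frequencies come from there too; the zero-point-corrected energy is the electronic energy plus the zero-point energy of the harmonic vibrations.

In electronic energy the barrier is 6.3 kcal/mol for the tert-butyl member and 9.2 kcal/mol for the trimethylsilyl member; the tert-butyl member's is the lower by 2.9 kcal/mol.

The tert-butyl member comes to a barrier of 6.2 kcal/mol in the zero-point-corrected energy, the trimethylsilyl member to one of 8.4 kcal/mol: the tert-butyl member has the lower barrier, by 2.2 kcal/mol.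

Between electronic energy and the zero-point-corrected energy the two barriers move by -0.1 kcal/mol (the tert-butyl member) and -0.8 kcal/mol (the trimethylsilyl member); the gap between the two, counted as the trimethylsilyl member's barrier less the tert-butyl member's, changes from +2.9 kcal/mol to +2.2 kcal/mol, by 0.7 kcal/mol.

Taking the counted pairs of the class together, 123 pairs of 79 reactions, by size, the median move is 0.2 kcal/mol for a barrier and 0.1 kcal/mol for a gap, and eight gaps of ten move by 0.3 kcal/mol or less; where the gap is called in electronic energy, in 61 pairs, the order holds in the zero-point-corrected energy in 61, turns in none and is too close to call in none; the count takes in this pair too.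

Where a further pair of the class comes in, the estimate of the gap in the zero-point-corrected energy is the gap in electronic energy, to within 0.3 kcal/mol in eight cases of ten; against a gap's 0.1 kcal/mol, a barrier's own median move is 0.2 kcal/mol: twice as much or more; what is counted is what the change of the kind of energy does to a pair's gap, not the error of the harmonic treatment.

This pair's gap moves by 0.7 kcal/mol, beyond the allowance of 0.3 kcal/mol; the tert-butyl member has the lower barrier in electronic energy and in the zero-point-corrected energy alike: the order holds.

How often such an estimate holds was counted on some computed cases of the class; for further cases it may hold less often.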